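The ring to watch is the one of six atoms that the reacting atoms form at the saddle point of this step, and the labels in `CO[C:9](=[CH2:6])[O:1][CH2:5][C:7](c1ccc(F)cc1)=[CH2:8]>>CO[C:9]([CH2:6][CH2:8][C:7](c1ccc(F)cc1)=[CH2:5])=[O:1]` mark its members. Going round it, the atoms are C6, C9, O1, C5, C7 and C8.

In the starting ether, C9 carries the methoxy group, O1 and a double bond to the methylene carbon C6. O1 is bonded to the methylene carbon C5, and C5 is bonded to C7, which carries the fluorophenyl group and a double bond to the methylene carbon C8. Reading across to the product, C6-C8 forms and O1-C5 breaks. C9-O1 rises to a double bond, which gives the methyl ester, and C6-C9 drops to a single bond. At the other end of the ring, C7-C8 drops to a single bond and C5-C7 rises to a double bond.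

As drawn, from left to right, this step is a Claisen-type [3,3]-sigmatropic rearrangement of an allyl vinyl or allyl aryl ether, sulfide or amine.

For a chemist planning this step, three things are open. How high is the barrier? How much energy separates the ether from the ester? How far do these numbers differ from level to level?

The saddle point and the minima on both sides were optimised at B3LYP-D3(BJ)/def2-SVP, and each other level here is a single point on those geometries. The setting, unless another is named: electronic energy, B3LYP-D3(BJ)/def2-SVP, the gas phase, with a barrier measured from the reactant at its lowest located minimum.

The calculation puts the step at a 21.2 kcal/mol barrier at B3LYP-D3(BJ)/def2-SVP in the gas phase, in electronic energy, above the reactant at its lowest located minimum. Between the two ends of the step, it finds a reaction energy of -34.9 kcal/mol at B3LYP-D3(BJ)/def2-SVP in the gas phase, in electronic energy, between the reactant and the product, each at its lowest located minimum.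

A change of basis set comes next, and on the same geometries the calculation yields a 19.6 kcal/mol barrier at B3LYP-D3(BJ)/def2-TZVP//B3LYP-D3(BJ)/def2-SVP in the gas phase, in electronic energy, above the reactant at its lowest located minimum. With B3LYP-D3(BJ)/def2-SVP as the reference, B3LYP-D3(BJ)/def2-TZVP//B3LYP-D3(BJ)/def2-SVP gives a barrier, counted from the reactant at its lowest located minimum, that is 1.6 kcal/mol lower, in electronic energy in the gas phase. For the two ends of the step, those geometries yield a reaction energy of -35.3 kcal/mol at B3LYP-D3(BJ)/def2-TZVP//B3LYP-D3(BJ)/def2-SVP in the gas phase, in electronic energy, between the reactant and the product, each at its lowest located minimum.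

The last set of single points changes functional and basis set at once, and on the same geometries it yields a 24.4 kcal/mol barrier at ωB97X-D/6-311+G(d,p)//B3LYP-D3(BJ)/def2-SVP in the gas phase, in electronic energy, above the reactant at its lowest located minimum. With B3LYP-D3(BJ)/def2-SVP as the reference, ωB97X-D/6-311+G(d,p)//B3LYP-D3(BJ)/def2-SVP gives a barrier, counted from the reactant at its lowest located minimum, that is 3.2 kcal/mol higher, in electronic energy in the gas phase. The ether and the ester then stand apart by a reaction energy of -38.6 kcal/mol at ωB97X-D/6-311+G(d,p)//B3LYP-D3(BJ)/def2-SVP in the gas phase, in electronic energy, between the reactant and the product, each at its lowest located minimum.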